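One reacting carbon carries a hydroxyl group and the other an amino group, and each of the two also carries one hydrogen: `[H]/[N:6]=[CH:5]/O.N[CH:4]=[O:9]>>N[CH:4]1[O:9][CH:5](O)[NH:6]1`. In this step, as in every member of its class, a carbon-nitrogen bond forms, a carbon-oxygen bond forms, a carbon-nitrogen double bond becomes a single bond and a carbon-oxygen double bond becomes a single bond; the members are steps that start from two molecules, all from a public data set and recomputed here. For the class it counts which bonds change and which of them share an atom, nothing else in the molecules; no member has more than 9 non-hydrogen atoms.

The first molecule, `[H]/[N:6]=[CH:5]/O`, is formimidic acid, a tautomer of formamide. Its C5 is double-bonded to N6 and bears the hydroxyl group and a hydrogen, and N6 bears a hydrogen of its own. The second molecule, `N[CH:4]=[O:9]`, is formamide itself. Its C4 is double-bonded to O9 and bears the amino group and a hydrogen. The two partners have the same atoms, arranged differently. Each double bond of one partner meets the double bond of the other: N6 attaches to C4, and C4-N6 is a new bond; O9 attaches to C5, and O9-C5 is a new bond. C4-O9 drops to a single bond, and C5-N6 drops to a single bond. At the saddle point, C4, O9, C5 and N6 form a ring of four atoms. The product, `N[CH:4]1[NH:6][CH:5](O)[O:9]1`, holds a new four-membered ring with no double bond in it. C4 now bears two nitrogens and one oxygen, C5 two oxygens and one nitrogen, and N6 sits in the ring with its hydrogen.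

Both barriers are electronic energies in the gas phase, counted from the separated molecules, on geometries from B3LYP-D3(BJ)/def2-SVP. From B3LYP/def2-SVP to B3LYP-D3(BJ)/def2-SVP this step's barrier goes from 49.2 kcal/mol to 45.9 kcal/mol: by -3.3 kcal/mol. Over 88 steps of the class, computed alike, that change has a median of -4.7 kcal/mol; its middle eight tenths run from -5.9 kcal/mol to -3.9 kcal/mol: this step lies over the upper end of that span. The barrier at B3LYP/def2-SVP with the class's median added came within 1.2 kcal/mol of the barrier at B3LYP-D3(BJ)/def2-SVP in eight of ten or more of these steps: allow for as much on a next step of the class. This step's own barriers, 49.2 kcal/mol at B3LYP/def2-SVP and 45.9 kcal/mol at B3LYP-D3(BJ)/def2-SVP, differ by 3.3 kcal/mol; with the median added the sum reads 44.5 kcal/mol and misses by 1.4 kcal/mol: outside the allowance. The 88 steps counted include this step.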